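`C1CC([NH2+:9][BH3-:8])C1.C[CH:5]=[O:3]`

H9-O3 and H8-C5 have to be made, and H9-N9 and B8-H8 have to be broken, in `C1CC([NH2+:9][BH3-:8])C1.C[CH:5]=[O:3]>>C1CC([NH:9][BH2:8])C1.C[CH2:5][OH:3]`.

As drawn, from left to right, this step is a transfer of two hydrogens from an amine borane to a carbonyl group.

Take the left side of the arrow. The amine borane `[BH3-:8][NH2+:9]C1CCC1` joins boron B8 to nitrogen N9 through the bond B8-N9, and as drawn it carries a formal negative charge on B8 and a formal positive charge on N9. B8 bears three hydrogens, and H8 is one of them. N9 bears two hydrogens, with H9 as one of them, and its remaining bond to a substituent goes to a ring carbon. That ring is a cyclobutane, with four carbons in all.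

The other reactant, the aldehyde `C[CH:5]=[O:3]`, is acetaldehyde. Its carbon C5 bears a methyl group and one hydrogen and is double-bonded to O3, and O3 bears nothing else.

Now read across the arrow. H8 moves from B8 to C5, and H9 moves from N9 to O3, so the hydrogen from boron ends on carbon and the hydrogen from nitrogen ends on oxygen. C5-O3 drops to a single bond. The aldehyde has become ethanol, `C[CH2:5][OH:3]`, in which C5 holds the methyl group, its original hydrogen, the former H8 and O3, while O3 holds C5 and the former H9.

The amine borane has become `[BH2:8][NH:9]C1CCC1`. B8 keeps two hydrogens, N9 keeps one hydrogen and the ring carbon, and the formal charges on both atoms are gone. B8-N9 is drawn as a single bond on both sides of the arrow.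

Counting neighbours gives the same account atom by atom. C5 starts with three and ends with four, and O3 starts with one and ends with two. B8 starts with four and ends with three, and N9 also starts with four and ends with three. No bond of the ring stands among those that form or break, and the same goes for the methyl group on C5.

How far a bond has come means the share that it has made of its change in Wiberg bond order between the path's two ends; energies are electronic, at B3LYP-D3(BJ)/def2-SVP, in the gas phase, counted from the complex of the two partners.

11.5 kcal/mol is the barrier, -14.1 kcal/mol the reaction energy.

The saddle point in numbers: H9-O3 1.35 Å (bond order 0.30), H8-C5 1.36 Å (bond order 0.44), H9-N9 1.15 Å (bond order 0.59) and B8-H8 1.38 Å (bond order 0.49).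

On the mean the four forming and breaking bonds have come 40% of their way at the saddle point; the 235 steps of its class computed alike show a median of 38%, eight of ten between 34% and 40%: this step lies at the upper edge of that span, within a point of its end.

Of these steps the half with a reaction energy of -17.5 kcal/mol or under has its saddle points at a median of 36%, the other half at 39%: in this class the bonds have come less far at the saddle points of the more downhill steps; this step is of the less downhill half.

Beside two other classes computed alike, from the most downhill on, each with its median reaction energy and the median of how far the bonds have come at its saddle points: a 1,3-dipolar cycloaddition of a sulfine (a thiocarbonyl oxide) to an alkyne, 695 steps: -56.6 kcal/mol, 30%; this step's class, 235 steps: -17.5 kcal/mol, 38%; a [2+2] cycloreversion of a beta-lactone to a ketene and a carbonyl compound, 167 steps: +25.3 kcal/mol, 62%.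

Within 4 points of the median of this step's class: there lie eight of ten or more of its steps, and so much a next step of the class has to allow for; less far the more downhill that next step is. At the more reliable ωB97M-V/def2-TZVP the median reaction energy for the 1,3-dipolar cycloaddition of a sulfine to an alkyne would be about -49 kcal/mol in place of -56.6 kcal/mol.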